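The bond to be made in `CC(=O)OCC1(COC(C)=O)C[C:9](=[O+:6][O-:3])C1>>CC(=O)OCC1(COC(C)=O)C[C:9]2(C1)[O:6][O:3]2` is C9-O3, and C9-O6 drops to a single bond. The step drawn here, read from left to right, is a closure of a carbonyl oxide to a dioxirane.

The reactant, `CC(=O)OCC1(COC(C)=O)C[C:9](=[O+:6][O-:3])C1`, is built on a four-membered carbocycle, and C9 is one of its four ring atoms. Two ring methylene groups are bonded to C9, and each of them links it to the remaining ring carbon. That remaining carbon is quaternary: beyond its two ring bonds, it bears two identical acetoxymethyl groups. C9 carries no hydrogen, and its three neighbours are the two ring methylene carbons and O6. O6 bears the formal positive charge and has two neighbours, C9 through the double bond and O3 through a single bond. O3 bears the formal negative charge and is terminal, with O6 as its one neighbour. The reacting atoms therefore make up an open chain of three atoms, C9, O6 and O3, whose two ends are C9 and O3. The step involves this one molecule with no partner, and as drawn it breaks no bond. The product, `CC(=O)OCC1(COC(C)=O)C[C:9]2(C1)[O:6][O:3]2`, has a new three-membered ring made of C9, O6 and O3. O6 and O3 are formally neutral, and C9, bonded to both, is the spiro atom shared with the four-membered ring.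

Geometries from B3LYP-D3(BJ)/def2-SVP; on them electronic energies in the gas phase, barriers from the reactant at its lowest located minimum. This step's barrier reads 21.5 kcal/mol at M06-2X/def2-TZVP and 18.6 kcal/mol at ωB97M-V/def2-TZVP, a move by -2.9 kcal/mol. Of its class 32 steps are computed alike: for them that move has a median of -2.5 kcal/mol, and eight of ten lie between -2.8 kcal/mol and -2.3 kcal/mol: this step lies under the lower end of that span. The ωB97M-V/def2-TZVP barrier of a next step computed alike is estimated from its M06-2X/def2-TZVP barrier by adding the class's median, and 0.3 kcal/mol is the allowance: eight of ten or more of the steps counted came within the allowance. Before anything is added, this step's two barriers stand 2.9 kcal/mol apart; once the median is added the distance is 0.4 kcal/mol (the sum: 19.0 kcal/mol): outside the allowance. The 32 steps counted do not include this step.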